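Student: When these two molecules trade two hydrogens at once, where does the top of the path lie, and do the hydrogens move as a pair?

Tutor: Let us begin with what is drawn. One partner is `[H]/[N:2]=[N:6]/C`, two nitrogens joined by a double bond. N6 bears a methyl group, and N2 bears only a hydrogen. The other partner is `C=N[CH2:7][OH:3]`. Its carbon C7 carries the hydrogen H7, the hydroxyl oxygen O3 with its hydrogen H3, and an imine nitrogen that ends in a methylene group. The products are `C=N[CH:7]=[O:3]` and `C[NH:6][NH2:2]`. Comparing the two sides tells us what must happen. N6-H7 forms and N2-H3 forms. H7-C7 breaks and H3-O3 breaks. C7-O3 rises to a double bond, and N6-N2 drops to a single bond. The six reacting atoms N2, N6, H7, C7, O3 and H3 close a ring of six atoms at the transition state.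

What would somebody say who saw only these drawings? The forecaster reasoned that the two hydrogens differ in character. It thought of H3 on oxygen as protic, and it thought that the lone pair on N2 would accept it readily. The contact N2-H3 was therefore expected to develop before N6-H7. The forecaster pictured H7 as hydride-like, and it expected H7 to move only once O3 had begun to push electron density toward C7. Even so, the forecaster expected no intermediate, so the whole exchange should run in one stage. The transition state was expected to be central. For a cyclic transfer through six centres, the forecaster judged that the barrier would be moderate.

Now we walk along the path. Two conventions come before the numbers: barriers are counted from the complex of the two partners; unless something else is named they are given in electronic energy, in the gas phase, at B3LYP-D3(BJ)/def2-SVP, and bond orders are Wiberg bond orders in the IAO basis.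

Look at the four bonds to the two hydrogens at the top of the energy profile: at 43% of the stretch of the path in which the bonds change the electronic energy at B3LYP-D3(BJ)/def2-SVP in the gas phase is 29.6 kcal/mol above the complex of the two partners, with N6-H7 at 1.39 Å (bond order 0.39), N2-H3 at 1.22 Å (0.51), H7-C7 at 1.30 Å (0.52), H3-O3 at 1.25 Å (0.39). As for the place of the saddle point, the transition state lies at 43% of the stretch of the path in which the bonds change. On the position: the blind forecast that the transition state would be central holds: judged by how far the bond changes have come, the transition state is central.

How do the members of each pair stand there? For the hydrogen that leaves oxygen, at the transition state, N2-H3 and H3-O3 are about equally far along. For the hydrogen that leaves carbon, at the transition state, H7-C7 and N6-H7 are about equally far along.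

Next, look for where each new bond to nitrogen passes its midpoint. The calculation finds that N2-H3 reaches half of its change at 42% of the stretch of the path in which the bonds change, and that N6-H7 reaches half of its change at 46% of that stretch. On the sequence: the blind forecast that N2-H3 would change before N6-H7 along the path does not hold: along the path N2-H3 and N6-H7 change together.

Go on toward the product end and look at the same four distances again: at 75% of the stretch of the path in which the bonds change the electronic energy at B3LYP-D3(BJ)/def2-SVP in the gas phase is 8.4 kcal/mol above the complex of the two partners, with N6-H7 at 1.05 Å (bond order 0.83), N2-H3 at 1.03 Å (0.81), H7-C7 at 1.80 Å (0.08), H3-O3 at 1.63 Å (0.10). On the shape of the path: the blind forecast that the path would run in one stage holds: along the path the bonds change in one stage.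

What remains is the height. For the climb the calculation gives a barrier of 29.6 kcal/mol in electronic energy above the complex of the two partners at B3LYP-D3(BJ)/def2-SVP in the gas phase. On the same geometries the second method gives a barrier of 38.4 kcal/mol in electronic energy above the complex of the two partners at ωB97M-V/def2-TZVP//B3LYP-D3(BJ)/def2-SVP in the gas phase. On the height: the blind forecast of 23.0 kcal/mol for the barrier in electronic energy above the complex of the two partners at B3LYP-D3(BJ)/def2-SVP in the gas phase lies 6.6 kcal/mol under the calculated value.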